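`[N-:5]=[N+:6]=[O:7].COC(=O)C[C:1]#[CH:8]`

On the alkyne carbon C1 sits either a (methoxycarbonyl)methyl group or a pentafluorophenyl ring, and its neighbour C8 bears hydrogen in both reactions. The other partner, `[N-:5]=[N+:6]=[O:7]`, is the same in both: a linear chain of three atoms, N5, N6 and O7. The (methoxycarbonyl)methyl member is drawn as `[N-:5]=[N+:6]=[O:7].COC(=O)C[C:1]#[CH:8]>>COC(=O)C[c:1]1[o:7][n:6][n:5][cH:8]1`, the pentafluorophenyl member as `[N-:5]=[N+:6]=[O:7].Fc1c(F)c(F)c([C:1]#[CH:8])c(F)c1F>>Fc1c(F)c(F)c(-[c:1]2[o:7][n:6][n:5][cH:8]2)c(F)c1F`. In each, O7-C1 and N5-C8 form, and a five-membered ring of C1, C8, N5, N6 and O7 closes. The group that varies therefore stands on an atom that gains a bond. In one member a saturated methylene carbon lies between C1 and the ester group; in the other, the fluorinated ring is bonded directly to C1.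

The forecaster assumed that electron deficiency would develop at C1 in the transition state. It reasoned that the ester group would act only inductively through the saturated carbon, and it expected a barrier close to that of a plain alkyl-substituted alkyne. A pentafluorophenyl ring should delocalize the deficiency by conjugation and should ease the bending of the alkyne. The five fluorines should work against this benefit by weakening the alkyne as a donor. The forecaster judged the conjugative benefit to be the stronger effect, and it expected the pentafluorophenyl member to have the lower barrier by a small gap.

Energies are given in electronic energy at ωB97M-V/def2-TZVP//B3LYP-D3(BJ)/def2-SVP in the gas phase and a barrier is counted from the separated molecules, unless something else is named. The blind forecast that the pentafluorophenyl member would have the lower barrier does not hold: the barrier in electronic energy above the separated molecules at ωB97M-V/def2-TZVP//B3LYP-D3(BJ)/def2-SVP in the gas phase for the (methoxycarbonyl)methyl member, 28.2 kcal/mol, is lower than that for the pentafluorophenyl member, 29.4 kcal/mol. As for the size, the blind forecast of 1.5 kcal/mol for the gap by which the pentafluorophenyl member would lie below the other, both barriers taken in electronic energy above the separated molecules at ωB97M-V/def2-TZVP//B3LYP-D3(BJ)/def2-SVP in the gas phase, came out 2.7 kcal/mol too large. In the calculation, the barrier in electronic energy above the separated molecules at ωB97M-V/def2-TZVP//B3LYP-D3(BJ)/def2-SVP in the gas phase of the (methoxycarbonyl)methyl member lies 1.2 kcal/mol below that of the pentafluorophenyl member.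

Now the transition states. Charges are IAO charges and bond orders are Wiberg bond orders in the IAO basis, at B3LYP-D3(BJ)/def2-SVP. The bonds to ask about are O7-C1, at the carbon that carries the varied group, and then N5-C8, at its neighbour. The two members are about the same in the share of its change in bond order that O7-C1 has made, the share of its change in bond order that N5-C8 has made, the charge on O7, the charge on N5 and the charge on C1, all at the transition state. On the position along the path, the transition state is early in both members. A difference appears at C8, the neighbouring alkyne carbon: the charge on C8 at the transition state of the pentafluorophenyl member, -0.16 e, is more positive than that at the transition state of the (methoxycarbonyl)methyl member, -0.20 e.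

Both steps end in the drawn rings, `COC(=O)Cc1cnno1` and `Fc1c(F)c(F)c(-c2cnno2)c(F)c1F`. At the end of the step, the reaction energy in electronic energy between the separate, relaxed molecules of the two sides at ωB97M-V/def2-TZVP//B3LYP-D3(BJ)/def2-SVP in the gas phase for the pentafluorophenyl member, -43.4 kcal/mol, is higher than that for the (methoxycarbonyl)methyl member, -47.7 kcal/mol.

The (methoxycarbonyl)methyl member also has a barrier of 22.6 kcal/mol in electronic energy above the separated molecules at B3LYP-D3(BJ)/def2-SVP in the gas phase for the (methoxycarbonyl)methyl member. The pentafluorophenyl member has a barrier of 23.6 kcal/mol in electronic energy above the separated molecules at B3LYP-D3(BJ)/def2-SVP in the gas phase for the pentafluorophenyl member.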